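I begin with what the forecaster could see. It had the two reactants, `[O:3]=[CH2:9]` and `C[CH2:1][C:6](C)(O)[OH:5]`, and the two products, `C[C:6](O)=[O:5]` and `C[CH2:1][CH2:9][OH:3]`. It had the list of bonds that change. It had no energy, no length and no bond order from any calculation.

I read the structures myself. In the reactants C1 is the methylene carbon of an ethyl group, and it is bonded to C6. C6 also carries a methyl group and two hydroxyl groups. One of those hydroxyl groups is O5 with H5. The other reactant has C9 doubly bonded to O3. In the products C1 is bonded to C9, and the former H5 is bonded to O3. Two bonds form, then: C9-C1 forms and O3-H5 forms. Two bonds break: C1-C6 breaks and H5-O5 breaks. C6-O5 rises to a double bond. C9-O3 drops to a single bond. The reacting atoms are C1, C6, O5, H5, O3 and C9, and at the transition state they make a ring of six atoms.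

Now the forecaster's reasoning, kept short. The forecaster reasoned that the ethyl carbon is a saturated centre with no stabilising group beside it. It would have to bind to both of its carbon partners through one hybrid orbital, and the forecaster thought that this would be costly. It reasoned that the carbon would take on carbanion-like character. The forecaster argued that the remaining hydroxyl group and the developing carbonyl should help to push the ethyl group off. It thought that the proton going to the carbonyl oxygen would make the neighbouring carbon more electrophilic. The forecaster judged that the reaction should release energy, and it expected this to trim the barrier. It still expected a high barrier, of the kind that it thought common for a saturated carbon handed over inside a ring.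

For the geometry, the forecaster expected the breaking carbon-carbon bond to be clearly stretched. The new carbon-carbon bond should still be long, in its view the longer of the two. On the look of the transition state it wavered. The forecaster thought that a forming bond behind the breaking one might argue for an early picture. It reasoned that the stretch of the breaking bond should balance that, and it guessed a proton roughly shared between the two oxygens. Its committed guess was central.

I turn to the calculation.

The RGD1 data set gives the saddle point and the energies: electronic energies at B3LYP-D3/TZVP in the gas phase, each side as the set optimised it, each molecule on its own. Ours, on the set's geometries, are the bond orders (Wiberg, IAO basis) and the IAO charges, at B3LYP-D3(BJ)/def2-SVP. The set assigned the saddle point to this reaction with a trained classifier, and it reports no path followed from it at a DFT level.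

I take the new carbon-carbon bond before anything else. The saddle point has C9-C1 at 2.25 Å at the transition state. On that distance: the forecast of 2.25 Å for C9-C1 was exactly right, which counts as a hit. Next comes the bond that gives up the ethyl group, and the optimised structure has C1-C6 at 2.27 Å. The forecast of 2.10 Å for C1-C6 was 0.17 Å too short.

The proton sits between the two oxygens. I find H5-O5 at 1.08 Å and O3-H5 at 1.34 Å.

Now the bond orders of the two carbon-carbon bonds. They come out as a bond order of 0.38 for C9-C1 and a bond order of 0.39 for C1-C6. The two carbon-oxygen bonds show a bond order of 1.27 for C6-O5 and a bond order of 1.52 for C9-O3.

How far has each bond come? For the pair on carbon: C1-C6 has made 60% of its change in bond order, and C9-C1 has made 38% of its change in bond order. For the pair on hydrogen: H5-O5 has made 35% of its change in bond order, and O3-H5 has made 34% of its change in bond order. Averaged over them, the four forming and breaking bonds have made 42% of their change in bond order on average. The same numbers yield a synchronicity of 0.86 at the transition state. As for the character of the saddle point, the blind forecast that the transition state would be central holds: this is a central transition state.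

Energies last. The two sides differ by a reaction energy of -17.8 kcal/mol. The back reaction faces a 68.1 kcal/mol reverse barrier above the separate products. In the forward direction the calculation finds a barrier of 50.3 kcal/mol above the separate reactants. Against this number, the blind forecast of 55.0 kcal/mol for the barrier was 4.7 kcal/mol too high.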